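I start with what is drawn. One partner is `C=NNN`, the other is `C#C`. With labels the whole step is `C=N[NH:5][NH2:9].[CH:1]#[CH:4]>>[H]/[N:9]=[N:5]/N=C.[CH2:1]=[CH2:4]`. N5 carries H5. On its other side N5 is tied to an imine nitrogen, which is doubly bonded to a methylene end. N9 is the terminal amino nitrogen; it carries H9 and one further hydrogen that stays put. C1 and C4 are the two carbons of the triple bond, each with one hydrogen of its own.

Now the bookkeeping. N5-H5 breaks. N9-H9 breaks. C4-H5 forms. C1-H9 forms. N5-N9 rises to a double bond. The carbon-carbon triple bond becomes the double bond of `C=C`. I count the reacting atoms: two nitrogens, two hydrogens, two carbons. That closes a ring of six atoms at the transition state.

What would one expect from this alone? The forecaster reasoned that a cyclic array of this kind should pass both hydrogens over through one transition state, and it expected no intermediate. The forecaster argued that the two nitrogen-hydrogen bonds should differ, since N5 sits next to the imine double bond. It reasoned that the lone pair developing on N5 would be conjugated with that double bond, so N5-H5 should loosen readily. From that it guessed that N5-H5 would change before C4-H5. On the barrier, the forecaster thought that a plain alkyne should take up hydrogen poorly and that stretching two nitrogen-hydrogen bonds at once should cost energy. On the position, the forecaster judged that the energy released would pull the transition state toward the reactants, but it held that the rearrangement of the heavy atoms would keep it in the middle. Its guess was central.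

I fix my conventions next. For the energies, what follows is electronic energy at B3LYP-D3(BJ)/def2-SVP in the gas phase wherever nothing else is named, with each barrier counted from the complex of the two partners. For the bonds, bond orders are Wiberg bond orders in the IAO basis and charges are IAO charges.

I walk the path from the reactant end. How high is the top of the path? The calculation gives a 28.4 kcal/mol barrier in electronic energy above the complex of the two partners at B3LYP-D3(BJ)/def2-SVP in the gas phase. Beside it the calculation gives a 38.2 kcal/mol barrier in electronic energy above the complex of the two partners at ωB97M-V/def2-TZVP//B3LYP-D3(BJ)/def2-SVP in the gas phase. On the height, the blind forecast of 31.0 kcal/mol for the barrier in electronic energy above the complex of the two partners at B3LYP-D3(BJ)/def2-SVP in the gas phase came out 2.6 kcal/mol too high.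

Where along the stretch does that top lie? The calculation says that the transition state comes at 40% of the stretch of the path in which the bonds change. On the position, the blind forecast that the transition state would be central does not hold: judged by how far the bond changes have come, the transition state is early.

I move just past the top. I look at each hydrogen between its nitrogen and its carbon. In the calculation, 51% into the stretch of the path in which the bonds change, the electronic energy at B3LYP-D3(BJ)/def2-SVP in the gas phase stands at 23.7 kcal/mol above the complex of the two partners; C4-H5 is 1.18 Å long (bond order 0.68), C1-H9 is 1.43 Å long (0.44), N5-H5 is 1.49 Å long (0.25), N9-H9 is 1.26 Å long (0.48).

What of the sequence? For the H5 pair, N5-H5 reaches half of its change at 41% of the stretch of the path in which the bonds change, and C4-H5 reaches half of its change at 41% of that stretch. On the sequence, the blind forecast that N5-H5 would change before C4-H5 along the path stays open: the calculation does not settle it.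

Is there any pause along the way? On the shape of the path, the forecast that the path would run in one stage holds: along the path the bonds change in one stage.

One place is left: the product end. I look at the two new bonds to carbon and at the distance of each hydrogen from its old nitrogen. In the calculation, 100% into the stretch of the path in which the bonds change, the electronic energy at B3LYP-D3(BJ)/def2-SVP in the gas phase stands at -12.4 kcal/mol above the complex of the two partners; C4-H5 is 1.09 Å long (bond order 0.90), C1-H9 is 1.10 Å long (0.89), N5-H5 is 1.90 Å long (0.05), N9-H9 is 1.85 Å long (0.06).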